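One bond has to break in `FC(F)[C:6]1=[CH:3][CH2:7][S:4][CH:5]=[CH:8]1>>FC(F)/[C:6]([CH:3]=[CH2:7])=[CH:8]/[CH:5]=[S:4]`: S4-C7. No new bond joins atoms that were apart. The reactant has a six-membered ring that carries a difluoromethyl group, and this group stands on C6. C7 is the saturated ring carbon, and S4 lies between C7 and C5. The rest of the change is a shift of double bonds along the chain: C3-C6 drops to a single bond, C7-C3 rises to a double bond, C6-C8 rises to a double bond, C8-C5 drops to a single bond, and S4-C5 rises to a double bond. The chain then ends in a methylene group at C7 and in sulfur at S4.

As drawn, from left to right, this step is a six-electron ring opening of a 2H-thiopyran, in which the bond from sulfur to the saturated ring carbon breaks, to an open-chain thiocarbonyl compound with a cis middle double bond.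

How high is the saddle point of this step, and what happens to that height when the kind of energy changes? Here the level is ωB97M-V/def2-TZVP//B3LYP-D3(BJ)/def2-SVP in the gas phase, energies are told in electronic energy and a barrier is measured from the reactant at its lowest located minimum, save where something else is named. The calculation finds a barrier of 33.4 kcal/mol above the reactant at its lowest located minimum, in electronic energy at ωB97M-V/def2-TZVP//B3LYP-D3(BJ)/def2-SVP in the gas phase.

What does zero-point energy do to that figure? The step now shows a barrier of 32.0 kcal/mol above the reactant at its lowest located minimum, in electronic energy with zero-point energy at ωB97M-V/def2-TZVP//B3LYP-D3(BJ)/def2-SVP in the gas phase. Going from electronic energy to electronic energy with zero-point energy at B3LYP-D3(BJ)/def2-SVP in the gas phase lowers the barrier, counted from the reactant at its lowest located minimum, by 1.4 kcal/mol.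

The next kind is enthalpy. The enthalpy of activation is the enthalpy of the saddle point minus the enthalpy of the reactant. For this step it comes to a barrier of 32.1 kcal/mol above the reactant at its lowest located minimum, in enthalpy at ωB97M-V/def2-TZVP//B3LYP-D3(BJ)/def2-SVP in the gas phase. Going from electronic energy to enthalpy at B3LYP-D3(BJ)/def2-SVP in the gas phase lowers the barrier, counted from the reactant at its lowest located minimum, by 1.3 kcal/mol.

Where does free energy place the saddle point? With every mode treated alike, the step has a barrier of 31.5 kcal/mol above the reactant at its lowest located minimum, in free energy (harmonic, 1 atm) at ωB97M-V/def2-TZVP//B3LYP-D3(BJ)/def2-SVP in the gas phase. Going from electronic energy to free energy (harmonic, 1 atm) at B3LYP-D3(BJ)/def2-SVP in the gas phase lowers the barrier, counted from the reactant at its lowest located minimum, by 1.9 kcal/mol.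

What hangs on the treatment of the low modes? The answer for this molecule is a barrier of 31.7 kcal/mol above the reactant at its lowest located minimum, in free energy (low modes after Grimme, 1 atm) at ωB97M-V/def2-TZVP//B3LYP-D3(BJ)/def2-SVP in the gas phase. Going from electronic energy to free energy (low modes after Grimme, 1 atm) at B3LYP-D3(BJ)/def2-SVP in the gas phase lowers the barrier, counted from the reactant at its lowest located minimum, by 1.7 kcal/mol.

And the standard state? The harmonic treatment then gives a barrier of 31.5 kcal/mol above the reactant at its lowest located minimum, in free energy (harmonic, 1 M) at ωB97M-V/def2-TZVP//B3LYP-D3(BJ)/def2-SVP in the gas phase. The treatment of the low modes gives a barrier of 31.7 kcal/mol above the reactant at its lowest located minimum, in free energy (low modes after Grimme, 1 M) at ωB97M-V/def2-TZVP//B3LYP-D3(BJ)/def2-SVP in the gas phase.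

Where does the step lead? It has a reaction energy of 27.4 kcal/mol between the minima at the two ends of the path, in electronic energy at ωB97M-V/def2-TZVP//B3LYP-D3(BJ)/def2-SVP in the gas phase. It also has a reaction energy of 21.8 kcal/mol between the minima at the two ends of the path, in electronic energy at B3LYP-D3(BJ)/def2-SVP in the gas phase.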